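Can you walk me through this step, bond by bond?

Gladly, and we can begin with nothing but the drawing: `C[C@@H:1]1[CH:9]=[C:2](c2cccc(F)c2)[CH2:5][C:7](=O)[O:3]1>>C/[CH:1]=[CH:9]\[C:2](c1cccc(F)c1)=[CH2:5].O=[C:7]=[O:3]`. Read the ring atom by atom. C1 carries a methyl group and a hydrogen, and it is bonded to the ring oxygen O3. C9 is the next ring atom, joined to C1 on one side and by the ring double bond to C2 on the other. C2 carries the fluorinated phenyl group. C5 is a methylene carbon between C2 and C7, and C7 is the carbonyl carbon, which closes the ring through O3. The step drawn here, read from left to right, is a retro-hetero-Diels-Alder loss of carbon dioxide from a 3,6-dihydro-2-pyranone to a diene.

Now compare the two sides of the drawing. Two bonds break: C5-C7 and C1-O3. C2-C9 drops to a single bond, while C9-C1 and C5-C2 each rise to a double bond. O3-C7 rises to a double bond as well, in the carbon dioxide.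

What would a forecaster expect from the structures alone? The forecaster pictured six electrons moving round the ring in one pericyclic event. It expected a single transition state and no intermediate. The forecaster reasoned that the methyl group and the neighbouring double bond would help C1 bear partial positive charge. It reasoned that O3 could accept negative charge. It expected C1-O3 to stretch first, and it expected C5-C7 to lag. The forecaster reasoned that both bonds were strong, and it expected the methyl and aryl groups to lower the barrier somewhat. The transition state should sit near the middle of the path.

Now to the calculation, walking from the reactant end. For the energies, energies are given in electronic energy at B3LYP-D3(BJ)/def2-SVP in the gas phase, unless something else is named, and a barrier is counted from the minimum at the reactant end of the path. For the bonds, the charges are IAO charges and the bond orders are of Wiberg's kind, in the IAO basis. The two bonds to watch are C5-C7 and C1-O3. 27% into the stretch of the path in which the bonds change, the electronic energy at B3LYP-D3(BJ)/def2-SVP in the gas phase stands at 30.4 kcal/mol above the minimum at the reactant end of the path; C5-C7 is 1.56 Å long (bond order 0.89), C1-O3 is 1.95 Å long (0.59).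

Where does the transition state lie? The transition state comes at 53% of the stretch of the path in which the bonds change. The blind forecast that the transition state would be central holds: the two breaking bonds have made 53% of their change in bond order at the transition state, on average: by that measure (under 40% early, over 60% late) it is central; where it lies on the way, in per cent of the stretch, is another measure.

How high is that saddle point? The calculation gives a barrier in electronic energy above the minimum at the reactant end of the path at ωB97M-V/def2-TZVP//B3LYP-D3(BJ)/def2-SVP in the gas phase that comes to 46.2 kcal/mol. Beside it stands a barrier in electronic energy above the minimum at the reactant end of the path at B3LYP-D3(BJ)/def2-SVP in the gas phase that comes to 39.7 kcal/mol. The blind forecast of 39.0 kcal/mol for the barrier in electronic energy above the minimum at the reactant end of the path at B3LYP-D3(BJ)/def2-SVP in the gas phase came out 0.7 kcal/mol too low, which counts as a hit.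

Do the two bonds change together or one after the other? C1-O3 reaches half of its change at 38% of the stretch of the path in which the bonds change, and C5-C7 reaches half of its change at 65% of that stretch. On the sequence, the blind forecast that C1-O3 would change before C5-C7 along the path holds: along the path C5-C7 lags behind C1-O3. As for the shape of the whole path, the forecast that the path would run in one stage holds: the path runs in one stage.

Look once more at C5-C7 and C1-O3. 100% into the stretch of the path in which the bonds change, the electronic energy at B3LYP-D3(BJ)/def2-SVP in the gas phase stands at 18.0 kcal/mol above the minimum at the reactant end of the path; C5-C7 is 2.34 Å long (bond order 0.09), C1-O3 is 2.62 Å long (0.01). The point at 100% of that stretch is not the path's end: its energy stands 16.8 kcal/mol above the minimum at the product end of the path. The step has a 1.2 kcal/mol reaction energy in electronic energy between the minima at the two ends of the path at B3LYP-D3(BJ)/def2-SVP in the gas phase.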